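Notes for later, groups on and next to the reacting atoms, straight from the drawing: `C=[C:5](C)[CH:7]=O.[H]/N=C(\C)[NH2:4]>>[H]/N=C(\C)[NH:4][CH:7]=O.C=[CH:5]C`. Sorted by what happens to the bonds, this step stands with steps that start from two molecules, from a public data set, recomputed at one level, in which likewise a carbon-hydrogen bond forms, a carbon-nitrogen bond forms, a carbon-carbon bond breaks and a hydrogen-nitrogen bond breaks. The sorting looks at the changing bonds and at which of them share an atom, at nothing beyond in the molecules; the members hold up to 10 non-hydrogen atoms.

The aldehyde partner is methacrolein. C7 is its formyl carbon: it carries one hydrogen and a double bond to oxygen, and its single bond goes to C5. C5 is the inner alkene carbon, and its neighbours are a methyl group, a methylene end joined by a double bond, and C7; as drawn, it bears no hydrogen. The other partner is acetamidine. N4 is its amino nitrogen, with two hydrogens, one of them H4, and a single bond to the amidine carbon. That carbon also carries a methyl group and a double bond to an imine nitrogen with its own hydrogen.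

Four bonds change, two forming and two breaking. C5-C7 breaks and N4-C7 forms. N4-H4 breaks and H4-C5 forms. At the saddle point, N4, H4, C5 and C7 make up a ring of four atoms. In the formylated amidine, N4 now bears the formyl group, one hydrogen and the amidine carbon; in propene, C5 now bears the former H4, the methyl group and the methylene end.

The two barriers told here count from the separated molecules; in this class two molecules meet at the saddle point; all at B3LYP-D3(BJ)/def2-SVP in the gas phase, the geometries and harmonic frequencies too. Vibrations keep half a quantum each even at absolute zero: the zero-point energy; its change on the way to the saddle point goes into the barrier. -3.0 kcal/mol: that is the correction of this step, whose barrier is 63.2 kcal/mol in electronic energy and 60.2 kcal/mol with zero-point energy. 88 steps of the class are counted: their median correction is -1.9 kcal/mol, and four of five run from -2.9 kcal/mol to -0.5 kcal/mol; this step's correction lies under that range. Taking 1.9 kcal/mol off the electronic barrier of each of these steps gave the one with zero-point energy to within 1.4 kcal/mol in at least four cases in five: the margin to keep. Checked on this step itself: 61.3 kcal/mol from the rule, 60.2 kcal/mol from the calculation, a distance of 1.1 kcal/mol, inside the margin; the margin is the greater distance from the median to an end of the range, so a step past the end nearer the median may still fall inside it. B3LYP-D3(BJ)/def2-SVP puts this step's electronic barrier too low: on the same geometries ωB97M-V/def2-TZVP gives 70.6 kcal/mol.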